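In this case one pair of starting structures leads into two rival paths, and the difference between the paths lies in the geometry of approach, endo or exo, with the same bonds made on each. The reaction as drawn for the endo path is `C[N+:9](=[CH2:6])[CH2-:8].C[C:5](C)=[CH:4]OC(F)(F)F>>C[N:9]1[CH2:6][C:5](C)(C)[C@H:4](OC(F)(F)F)[CH2:8]1`. The dipole `C[N+:9](=[CH2:6])[CH2-:8]` has a methyl group on N9; as drawn, N9 bears the positive formal charge and is joined by a double bond to C6, and C8 bears the negative one. The alkene `C[C:5](C)=[CH:4]OC(F)(F)F` has two methyl groups on C5, while C4 holds a hydrogen and the trifluoromethoxy group. Two bonds form, C6-C5 and C8-C4, and the atoms N9, C6, C5, C4 and C8 close into a ring of five atoms. C5-C4 drops to a single bond, and C6-N9 drops to a single bond in the same step. The endo path ends in `C[N:9]1[CH2:8][C@@H:4](OC(F)(F)F)[C:5](C)(C)[CH2:6]1` and the exo path in `C[N:9]1[CH2:8][C@H:4](OC(F)(F)F)[C:5](C)(C)[CH2:6]1`: the two drawings differ in the configuration at C4 and in nothing else. They are mirror images, and the hand drawn is arbitrary, since each path gives both enantiomers.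

One convention is needed from the start: by bond order is meant the Wiberg bond order in the IAO basis, by charge the IAO charge, at B3LYP-D3(BJ)/def2-SVP. With the drawings in hand, several questions are open. How long are the two new bonds at each transition state, and has one of them come further than the other? How high is each barrier, counted from the separated molecules? Does either path stand apart from the other? And what, if anything, distinguishes two transition states that join the same atoms?

Take the endo path to its saddle point. The reacting atoms there form a ring of five atoms, and the optimised structure has 2.49 Å for C6-C5 and 2.43 Å for C8-C4 at the endo transition state. The exo path also passes through a ring of five reacting atoms, and its saddle point shows 2.44 Å for C6-C5 and 2.49 Å for C8-C4 at the exo transition state.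

With both saddle points located, the energies come in. Unless the sentence names something else, read every energy as electronic energy at ωB97M-V/def2-TZVP on geometries from B3LYP-D3(BJ)/def2-SVP in the gas phase and every barrier as measured from the separated molecules. For the two paths, the barrier in electronic energy above the separated molecules at ωB97M-V/def2-TZVP//B3LYP-D3(BJ)/def2-SVP in the gas phase on the exo path, 1.7 kcal/mol, and that on the endo path, 1.7 kcal/mol, are about the same. The gap between them is the next quantity: the barrier in electronic energy above the separated molecules at ωB97M-V/def2-TZVP//B3LYP-D3(BJ)/def2-SVP in the gas phase of the endo path and that of the exo path lie 0.0 kcal/mol apart, which counts as about the same. As for a verdict on the two paths, the exo path and the endo path lie too close to name a winner.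

That leaves the structures themselves. Each new bond can be set beside its counterpart on the rival path. For the new bond at C5, C6-C5 at the exo transition state, 2.44 Å, is shorter than that bond at the endo transition state, 2.49 Å. For the new bond at C4, C8-C4 at the endo transition state, 2.43 Å, is shorter than that bond at the exo transition state, 2.49 Å. Within each transition state, has one of the two bonds come further? At the exo transition state, C6-C5 and C8-C4 are about equally far along, and at the endo transition state, C8-C4 and C6-C5 are about equally far along. And where on its path does each transition state stand? The transition state is early in both paths. The four carbon atoms that take part in the new bonds can be compared as well. The two paths are about the same in the charge on C6, the charge on C8, the charge on C5 and the charge on C4, all at the transition state. Beyond the transition states lie the two products, and the reaction energy in electronic energy between the separate, relaxed molecules of the two sides at ωB97M-V/def2-TZVP//B3LYP-D3(BJ)/def2-SVP in the gas phase on the exo path, -73.6 kcal/mol, and that on the endo path, -73.6 kcal/mol, are about the same. A second pair of barriers belongs beside the first: the barrier in electronic energy above the separated molecules at B3LYP-D3(BJ)/def2-SVP in the gas phase on the exo path, -1.6 kcal/mol, and that on the endo path, -1.7 kcal/mol, are about the same.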